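`FC(F)(F)[C:4]([CH:1]=[C:5]=[O:8])=[O:2].CC[CH:7]=[O:3]>>CC[C@H:7]1[O:2][C:4](C(F)(F)F)=[CH:1][C:5](=[O:8])[O:3]1`

`FC(F)(F)[C:4]([CH:1]=[C:5]=[O:8])=[O:2].[CH2:7]=[O:3]>>FC(F)(F)[C:4]1=[CH:1][C:5](=[O:8])[O:3][CH2:7][O:2]1`

One class holds both reactions shown: taken from left to right as drawn, either one is a [4+2] cycloaddition of an alpha-oxoketene with a carbonyl compound to a 1,3-dioxin-4-one.

Both reactions start from the same alpha-oxoketene: C4 carries the ketone oxygen O2 and is joined through C1 to the ketene carbon C5, which bears O8. The left-hand partner of that ketene is propanal in the ethyl member and formaldehyde in the hydrogen member; in each, C7 is the carbonyl carbon and O3 its oxygen. The right-hand side of each reaction is one molecule with a six-membered ring that holds two ring oxygens. The ring runs O2, C4, C1, C5, O3, C7 and back to O2. Two bonds form, the same two in both members: O2-C7 and C5-O3. No pair of atoms bonded on the left-hand side is parted on the right-hand side, but C7-O3, O2-C4 and C1-C5 each drop to a single bond, and C4-C1 rises to a double bond. The one group that changes is the one on C7: an ethyl group in the ethyl member, a hydrogen in the hydrogen member. C7 is itself an atom whose bonds change, and the group sits directly on it on both sides: on the carbonyl carbon on the left, on the ring carbon flanked by O2 and O3 on the right.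

Lower means further towards the negative; at 1.0 kcal/mol or less apart, two reaction energies are too close to call; both reaction energies are defined alike: the difference between the separate, relaxed molecules of the two sides, with the left-hand side subtracted; the four numbers rest on the structures optimised at B3LYP-D3(BJ)/def2-SVP, on which the harmonic frequencies are computed at the same level; the reaction energies compared come from the single level B3LYP-D3(BJ)/def2-SVP, for the gas phase; in the free energies the temperature is 298.15 K and each molecule is an ideal gas at 1 atm; where two molecules become one, the free motion of two is traded for vibration in one, and the entropy so lost puts the reaction energy in free energy above the electronic one. The ethyl member has a reaction energy of -32.7 kcal/mol in electronic energy, the hydrogen member one of -35.2 kcal/mol, so that the hydrogen member lies 2.5 kcal/mol lower. The ethyl member's reaction energy in free energy amounts to -12.6 kcal/mol, the hydrogen member's to -15.6 kcal/mol; the hydrogen member's reaction energy is the lower of the two, by 3.0 kcal/mol. Subtracting the ethyl member's reaction energy from the hydrogen member's gives the energy of a formal exchange: the hydrogen member's reaction forwards, the ethyl member's backwards. Between electronic energy and free energy the shifts in reaction energy are +20.1 kcal/mol for the ethyl member, +19.6 kcal/mol for the hydrogen member; the difference between the two changes by 0.5 kcal/mol, from -2.5 kcal/mol to -3.0 kcal/mol. Within the class (824 counted pairs from 468 reactions), a reaction energy shifts by 19.7 kcal/mol in the median, a difference by 0.4 kcal/mol (sizes only); eight in ten differences change by 0.8 kcal/mol at most; a lower member can be named in electronic energy in 551 pairs: in free energy the same member is lower in 498, the other in 3, and the call is too close in 50; this pair is part of that count. In the case of one more pair from this class, take the difference as it stands in electronic energy and use that value in free energy: eight pairs out of ten stay within 0.8 kcal/mol; in 498 of the 551 ranked pairs the lower member stays the same; for a single reaction energy the median shift is 19.7 kcal/mol, two times the difference's 0.4 kcal/mol or more; the 0.8 kcal/mol reflects how the differences scatter, not how accurate the harmonic treatment is. In this pair the difference changes by 0.5 kcal/mol, within the rule's 0.8 kcal/mol; the ranking is the same both times: the hydrogen member lies lower in electronic energy and in free energy.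

How often such an estimate holds was counted on some computed cases of the class; for further cases it may hold less often.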